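Take the two reactants as drawn: `c1c(Br)cn2c(NC3CCCC3)c(nc2c1)-c1c[c:5](c(cc1)[N+]([O-])=O)[O-:1].[CH3:6][Br:2]>>c1(c(nc2ccc(cn21)Br)-c1c[c:5]([O:1][CH3:6])c([N+]([O-])=O)cc1)NC1CCCC1.[Br-:2]`. O1 carries the negative charge and sits on ring carbon C5, and the ring carbon next to C5 carries the nitro group. C6 is a methyl carbon, and its fourth bond goes to Br2. Between the two sides O1-C6 forms and C6-Br2 breaks. The step is a displacement of halide from an alkyl halide by an aryloxide. How high is the saddle point between these two sides? Which kind of energy is quoted, and from where is it counted?

The numbers below use the setting: gas-phase electronic energy, with barriers counted from the isolated molecules, save where noted. Both energies and geometries are those of OrbMol v2 (a neural network potential). The saddle point for the transfer of the methyl carbon from Br2 to O1 has a barrier that comes to 3.0 kcal/mol in electronic energy above the separated molecules. The path was traced from a single starting conformer.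

That figure is bare electronic energy. The next kind of energy to try is free energy, with its low modes treated after Grimme. This treatment places each vibration between a simple spring and a free rotor, and the softer the vibration, the closer to the rotor. On that footing, on the scale of free energy (low modes treated after Grimme, 1 atm and 298 K), the barrier counted from the separate molecules is 13.2 kcal/mol higher than in electronic energy. That leaves the saddle point with a barrier that comes to 16.2 kcal/mol in free energy above the isolated molecules.

The count holds a second choice beside the kind of energy: from where is the barrier measured? The two reactants can stand apart, or they can stand together as one unit, a minimum of its own. Back in electronic energy, the same saddle point carries a barrier that comes to 14.7 kcal/mol in electronic energy above the two partners' complex. Set side by side, the electronic barrier is 11.7 kcal/mol higher from the complex of both partners than from the separated molecules. Free energy, for its part, gives the saddle point a barrier that comes to 15.6 kcal/mol in free energy above the complex of both partners. The potential stands in for ωB97M-V with def2-TZVPD.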